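What did the forecaster have to go on? It had the drawn reaction `N#[C:2][CH2:7][C@H:3](N)[O:6]O>>N[CH:3]=[CH2:7].N#[C:2][O:6]O`, the list of bonds that change, and the knowledge of how the energies were to be obtained. It had no energy, no distance and no bond order from any calculation.

The drawing itself settles some things. In `N#[C:2][CH2:7][C@H:3](N)[O:6]O` the cyano carbon C2 hangs on the methylene carbon C7, and C7 is joined to C3, which carries the amino group and the peroxide oxygen O6. In the products the cyano group sits on oxygen. O6-C2 forms, C7-C2 breaks, C3-O6 breaks, and C3-C7 rises to a double bond. The reacting atoms C3, C7, C2 and O6 close a ring of four atoms at the transition state.

How high would such a crossing lie? The forecaster reasoned that a four-centre shift should be costly, since the geometry was thought to force poor orbital overlap. It expected two features to soften the cost. The amino group should push electron density toward C3 as the carbon-oxygen bond loosens. The cyano carbon should accept attack from oxygen readily, and the forecaster thought that its bond to the methylene carbon could loosen with cyanide-like character. Even so, the forecaster judged that the barrier should stay above that of ordinary six-centre eliminations. On the geometry, the forecaster expected C3-O6 to be clearly stretched and expected O6-C2 to stand at a slightly shorter separation, since it thought that oxygen attack would begin before the peroxide departs. With breaking and forming both thought to be about midway, the forecaster expected a central transition state.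

What has to be known first is where the atoms stand. The optimised reactant has C3-O6 measuring 1.44 Å at the reactant end of the path, and the saddle point has C3-O6 measuring 2.11 Å at the transition state. The forecast of 2.05 Å for C3-O6 came out 0.06 Å too short, which counts as a hit. Next, the distance across the ring: the same structure shows O6-C2 measuring 1.63 Å, on the way to O6-C2 measuring 1.29 Å at the product end of the path. For that separation, the blind forecast of 1.95 Å for O6-C2 at the transition state came out 0.32 Å too long. The remaining ring bond to ask about is the one that lets the cyano group go, and here the calculation finds C7-C2 measuring 1.46 Å at the reactant end of the path and C7-C2 measuring 1.58 Å at the transition state.

Is this point a true saddle, and what moves in it? It carries a single imaginary frequency of 315i cm-1, and O6-C2 makes up 59% of the stretching of the three forming and breaking bonds in the imaginary mode.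

Distances alone leave open how much bonding has changed hands. A convention is needed: the charges are IAO charges and the bond orders are of Wiberg's kind, in the IAO basis. By that count, C3-O6 stands at 71% of its change in bond order at the transition state, while O6-C2 stands at 48% of its change in bond order and C7-C2 stands at 21% of its change in bond order. On this measure the peroxide's departure runs ahead of oxygen attack, so the guess that the attack would come first does not hold. Over the set, the three forming and breaking bonds have made 47% of their change in bond order on average. As to the place of the saddle point on the path, the blind forecast that the transition state would be central holds: the transition state is central.

What remains is the height. The convention for it: unless something else is named, an energy here is an electronic energy at B3LYP-D3(BJ)/def2-SVP in the gas phase, and a barrier is counted from the minimum at the reactant end of the path. The two ends of the path are separated by a reaction energy of 37.3 kcal/mol in electronic energy between the minima at the two ends of the path at B3LYP-D3(BJ)/def2-SVP in the gas phase. The climb to the four-membered ring comes out as a barrier in electronic energy above the minimum at the reactant end of the path at B3LYP-D3(BJ)/def2-SVP in the gas phase that comes to 60.7 kcal/mol. The blind forecast of 46.0 kcal/mol for the barrier in electronic energy above the minimum at the reactant end of the path at B3LYP-D3(BJ)/def2-SVP in the gas phase came out 14.7 kcal/mol too low.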